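Let us start with the drawing in front of you: `C=CC[N+:3](=[CH2:9])[O-:1].[CH2:7]=[CH2:2]>>C=CC[N:3]1[CH2:9][CH2:7][CH2:2][O:1]1`. What sits on the reacting atoms? Look at the nitrogen. N3 carries the allyl group, attached through that group's methylene carbon, and the allyl group ends in a carbon-carbon double bond of its own. N3 also holds C9 by a double bond and O1 by a single bond, and it bears a formal positive charge. And C9? It is a bare methylene end, with two hydrogens and N3 as its one heavy neighbour. O1 is bonded to N3 alone and bears the formal negative charge. Now the other molecule. It is ethene, so C7 and C2 each carry two hydrogens and are joined to each other by a double bond. Of the four atoms at the two ends of this pair, C9, O1, C7 and C2, none carries a carbon substituent. The allyl group therefore sits next to a reacting end, on N3, and it is the one group in the drawing beyond hydrogens.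

The step drawn here, read from left to right, is a 1,3-dipolar cycloaddition of a nitrone to an alkene.

Which bonds change, then? Follow the labels. C9 of the nitrone meets C7 of ethene, and C9-C7 forms as a new bond. O1 meets C2, and O1-C2 forms as a new bond. That makes two bonds that form. C9-N3 drops to a single bond, and C7-C2 drops to a single bond. N3-O1 is drawn single on both sides of the arrow. What has become of the formal charges? The product carries none: N3 now has three single bonds, to the allyl group, to C9 and to O1, and O1 has two, to N3 and to C2. Walk round the product and you pass N3, C9, C7, C2 and O1, then come back to N3: a ring of five atoms, with the allyl group on N3 as its one substituent. The double bond of the allyl group stands in the product as it stood in the nitrone. The reacting atoms are N3, C9, C7, C2 and O1, and at the saddle point they form a ring of five atoms.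

How far a bond has come means the share that it has made of its change in Wiberg bond order between the path's two ends; energies are electronic, at B3LYP-D3(BJ)/def2-SVP, in the gas phase, counted from the complex of the two partners. This step's barrier is 11.7 kcal/mol and its reaction energy -27.6 kcal/mol. The saddle point has C9-C7 at 2.17 Å (bond order 0.40) and O1-C2 at 2.16 Å (bond order 0.34). The 415 steps of its class, computed alike, have a median of 39% for how far the two forming bonds have come at the saddle point, and eight of ten lie between 30% and 42%; here it is 38% on the mean: this step lies inside that span. Of these steps the half with a reaction energy of -20.9 kcal/mol or under has its saddle points at a median of 37%, the other half at 41%: in this class the bonds have come less far at the saddle points of the more downhill steps; this step is of the more downhill half. Its class beside two others computed alike, in the order of their median reaction energies; each gives that median and the median of how far the bonds have come at the saddle points: 196 steps of the kind a retro-Diels-Alder loss of dinitrogen from the bicyclic adduct of an azine and an alkene: -35.2 kcal/mol, 39%; this step's own class, 415 steps: -20.9 kcal/mol, 39%; 71 steps of the kind a 1,3-dipolar cycloaddition of nitrous oxide to an alkene: +0.9 kcal/mol, 42%. In this step's class the bonds have come within 9 points of the class's median in eight of ten or more of the steps: so much to allow for on a next step of the class; less far the more downhill that next step is. At the more reliable ωB97M-V/def2-TZVP the median reaction energy for the 1,3-dipolar cycloaddition of nitrous oxide to an alkene would be about -5 kcal/mol in place of +0.9 kcal/mol, so over half of the steps counted for it are downhill, not uphill.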